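In the six-membered ring of `CC[C:9]1=[CH:5][CH2:3][N:6]=[N:4][C@@H:1]1c1ccccc1`, C1 carries a phenyl group and one hydrogen, and C3 is a methylene carbon. C1 is bonded to N4, C3 is bonded to N6, and the two nitrogens are doubly bonded to each other. The remaining ring atoms, C5 and C9, share a carbon-carbon double bond. The reaction of the ethyl member is `CC[C:9]1=[CH:5][CH2:3][N:6]=[N:4][C@@H:1]1c1ccccc1>>CC/[C:9]([CH:5]=[CH2:3])=[CH:1]/c1ccccc1.[N:6]#[N:4]`. As drawn, C3-N6 and C1-N4 break, C5-C9 drops to a single bond, C3-C5 and C9-C1 rise to double bonds, N4-N6 rises to a triple bond, and dinitrogen leaves.

The one change sits on C9, which bears an ethyl group in one member and a methoxymethyl group in the other, `COC[C:9]1=[CH:5][CH2:3][N:6]=[N:4][C@@H:1]1c1ccccc1`. C9 holds neither breaking bond. It is bonded to C1, which loses N4, and to C5, whose neighbour C3 loses N6.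

The forecaster pictured C1 and C3 taking on allylic character as the two carbon-nitrogen bonds stretched. It reasoned that a group on C9 would act on that allylic system through weak inductive effects. The forecaster judged that methoxymethyl would withdraw through its methylene and slightly destabilise the developing allyl fragment. The forecaster argued that plain alkyl donation from ethyl would stabilise the loosening transition state slightly better. The forecaster concluded that the two barriers would be the same, with a small gap and the ethyl member marginally lower.

What follows is electronic energy at ωB97M-V/def2-TZVP on geometries from B3LYP-D3(BJ)/def2-SVP in the gas phase wherever nothing else is named, with each barrier counted from the reactant at its lowest located minimum. On the two barriers, the blind forecast that the two barriers would come out about the same does not hold: the barrier in electronic energy above the reactant at its lowest located minimum at ωB97M-V/def2-TZVP//B3LYP-D3(BJ)/def2-SVP in the gas phase for the ethyl member, 14.8 kcal/mol, is higher than that for the methoxymethyl member, 13.3 kcal/mol. The blind forecast of 0.4 kcal/mol for the gap between the two barriers in electronic energy above the reactant at its lowest located minimum at ωB97M-V/def2-TZVP//B3LYP-D3(BJ)/def2-SVP in the gas phase came out 1.1 kcal/mol too small. Going from the ethyl member to the methoxymethyl member, the barrier in electronic energy above the reactant at its lowest located minimum at ωB97M-V/def2-TZVP//B3LYP-D3(BJ)/def2-SVP in the gas phase of the methoxymethyl member lies 1.5 kcal/mol below that of the ethyl member.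

The two transition states come next. The charges are IAO charges and the bond orders are of Wiberg's kind, in the IAO basis, at B3LYP-D3(BJ)/def2-SVP. The group on C9 stands beside C1, and the bonds to ask about are C1-N4 and then C3-N6. In the optimised structures, C3-N6 at the transition state of the ethyl member, 1.74 Å, is shorter than C1-N4, 1.98 Å, and C3-N6 at the transition state of the methoxymethyl member, 1.74 Å, is shorter than C1-N4, 1.96 Å. For the reacting atoms, the two members are about the same in the C3-N6 distance, the C1-N4 distance, the charge on C3, the charge on C1, the charge on N4 and the charge on N6, all at the transition state. As for the position along the path, the transition state is early in both members.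

The step ends with dinitrogen and the open diene, `C=C/C(=C\c1ccccc1)CC` in the ethyl member, as separate molecules, and for the two members the reaction energy in electronic energy between the separate, relaxed molecules of the two sides at ωB97M-V/def2-TZVP//B3LYP-D3(BJ)/def2-SVP in the gas phase for the methoxymethyl member, -37.1 kcal/mol, is lower than that for the ethyl member, -36.0 kcal/mol. For a second look at the same pair of barriers, the barrier in electronic energy above the reactant at its lowest located minimum at B3LYP-D3(BJ)/def2-SVP in the gas phase for the ethyl member, 10.3 kcal/mol, is higher than that for the methoxymethyl member, 9.2 kcal/mol.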